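I start at the reactant end, with nothing changed yet. I have two molecules. One is the alkene `C/[CH:5]=[CH:8]\C`. The other is the chain of three nitrogens `C[NH:7][NH:2][NH2:3]`. In the alkene, C5 and C8 share the double bond, and each carries a methyl group and a hydrogen. In the chain, N7 bears the methyl group, N2 sits in the middle, and N3 is the terminal nitrogen that holds H3.

Now the product end. I read `C[CH:5]([CH2:8]C)[NH:7]C` and `[H]/[N:3]=[N:2]/[H]`. N7 has moved onto C5. H3 has moved onto C8. The two remaining nitrogens leave as their own small molecule.

I list the bonds. N7-C5 forms. H3-C8 forms. N3-H3 breaks. N2-N7 breaks. C8-C5 drops to a single bond. N2-N3 rises to a double bond. I trace the reacting atoms around: C5, C8, H3, N3, N2, N7, and back to C5. That is a ring of six atoms at the transition state.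

My questions are these. Do the four bonds that form and break change as one, or one after the other? Where on the path does the transition state lie? How high is it?

I need two conventions before I go on. For the bonds, by bond order is meant the Wiberg bond order in the IAO basis, by charge the IAO charge. For the energies, barriers are counted from the complex of the two partners; unless something else is named they are given in electronic energy, in the gas phase, at B3LYP-D3(BJ)/def2-SVP.

I walk the path now. At my opening stop I look at the two contacts between the molecules, nitrogen to carbon and hydrogen to carbon, and at the two bonds inside the chain that must go. In the computed path, 25% into the stretch of the path in which the bonds change, the electronic energy at B3LYP-D3(BJ)/def2-SVP in the gas phase stands at 38.9 kcal/mol above the complex of the two partners; H3-C8 is 2.10 Å long (bond order 0.04), N7-C5 is 1.95 Å long (0.30), N3-H3 is 1.03 Å long (0.87), N2-N7 is 1.48 Å long (0.93).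

That stop raises the question of sequence. I take the nitrogen-carbon contact against the hydrogen transfer. The calculation finds that along the path H3-C8 lags behind N7-C5. I set it against the bond that releases H3 as well: along the path N7-C5 changes before N3-H3. And against the nitrogen-nitrogen bond that must go: along the path N7-C5 changes before N2-N7. What of the two breaking bonds between themselves? Here along the path N3-H3 and N2-N7 change together. Is there any resting place on the way? As computed, the path runs in one stage.

Next, the top. Where is it? On this path the transition state comes at 54% of the stretch of the path in which the bonds change. How high is it? The optimised saddle point gives a barrier in electronic energy above the complex of the two partners at B3LYP-D3(BJ)/def2-SVP in the gas phase that comes to 53.6 kcal/mol. A single-point energy on the same geometries yields a barrier in electronic energy above the complex of the two partners at ωB97M-V/def2-TZVP//B3LYP-D3(BJ)/def2-SVP in the gas phase that comes to 57.4 kcal/mol.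

I move on to the product end. There I look at whether H3 has settled on C8, what distance N3 keeps from it, and what separates N2 from N7. Near the end of the stretch, 98% into the stretch of the path in which the bonds change, the electronic energy at B3LYP-D3(BJ)/def2-SVP in the gas phase stands at 3.5 kcal/mol above the complex of the two partners; H3-C8 is 1.10 Å long (bond order 0.90), N7-C5 is 1.46 Å long (1.00), N3-H3 is 1.98 Å long (0.05), N2-N7 is 2.16 Å long (0.16).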